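Notes to self on the closure of `[CH2:2]=[C:5](C)/[C:7](N)=[CH:8]/N` to `CC1=C(N)[C@@H](N)C1`.

The forecaster pictured a four-electron ring closure of a diene, and it reasoned that the two ends of the chain would swing toward each other to make a cyclobutene. On the drawing, C2 is the methylene end and C8 is the end that carries an amino group. C5 bears the methyl group and C7 the second amino group. The new bond is C8-C2, and it closes a ring of four atoms: C2, C5, C7 and C8. C7-C8 drops to a single bond, C7-C5 rises to a double bond, and C5-C2 drops to a single bond. No bond breaks.

On the energy, the forecaster reasoned that trading two conjugated double bonds for a small ring should cost energy. It thought the two amino groups would stabilise the open form through their lone pairs, and it expected part of that stabilisation to be gone at the transition state, where the amino group on C8 would be pulled out of conjugation. The forecaster judged that the amino group on C7 would do less harm and that the methyl group would be a spectator. It allowed that the amino groups might soften the closure by polarising the new bond, but it held that the loss of conjugation would count for more. The barrier should therefore be high.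

On the geometry, the forecaster expected the new bond to be partly made at the saddle point. It argued that a closure which costs energy should have a late transition state.

Now the calculation. A note on terms: the bond orders are of Wiberg's kind, in the IAO basis and the charges are IAO charges, at B3LYP-D3(BJ)/def2-SVP. As for the course of the closure, the path runs in one stage. The saddle point geometry has C8-C2 at 2.17 Å at the transition state, and the same contact ends as C8-C2 at 1.58 Å at the product end of the path. For the ring bonds the calculation gives a C8-C2 bond order of 0.53 at the transition state, a C7-C8 bond order of 1.21 and a C7-C5 bond order of 1.49. The remaining ring bond shows a C5-C2 bond order of 1.30. On progress, C8-C2 stands at 52% of its change in bond order. For the charges at the two ends of the chain, the calculation gives -0.03 e on C8 and -0.34 e on C2.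

The convention for energies: unless something else is named, an energy here is an electronic energy at ωB97M-V/def2-TZVP on geometries from B3LYP-D3(BJ)/def2-SVP in the gas phase, and a barrier is counted from the minimum at the reactant end of the path. The calculation gives a barrier of 33.9 kcal/mol in electronic energy above the minimum at the reactant end of the path at ωB97M-V/def2-TZVP//B3LYP-D3(BJ)/def2-SVP in the gas phase. For the closure as a whole it gives a reaction energy of 5.4 kcal/mol in electronic energy between the minima at the two ends of the path at ωB97M-V/def2-TZVP//B3LYP-D3(BJ)/def2-SVP in the gas phase.

Verdicts, guess by guess. On the height of the climb: the blind forecast of 42.0 kcal/mol for the barrier in electronic energy above the minimum at the reactant end of the path at ωB97M-V/def2-TZVP//B3LYP-D3(BJ)/def2-SVP in the gas phase came out 8.1 kcal/mol too high. On where the saddle point sits: the blind forecast that the transition state would be late does not hold: the saddle point is central. On the new bond: the blind forecast of 2.15 Å for C8-C2 at the transition state came out 0.02 Å too short, which counts as a hit.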